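`C[N:7]([C:6](=O)O)[CH:2](C)[NH2:1]`

C2 carries a methyl group, a hydrogen and two nitrogens: the free amino nitrogen N1 and N7. N7 bears a second methyl group and C6, and C6 has a doubly bonded oxygen and a hydroxyl group. The reaction as drawn is `C[N:7]([C:6](=O)O)[CH:2](C)[NH2:1]>>C/[N:7]=[CH:2]\C.O=[C:6](O)[NH2:1]`. C6-N1 forms, while N7-C6 and C2-N1 break, and C2-N7 rises to a double bond. The reacting atoms form a ring of four atoms in the transition state.

From the structures one would expect N1 to be the atom that attacks C6. The forecaster reasoned that N7 could not expel N1 from C2 at the outset because its lone pair was tied up with the carbonyl group. The path should therefore begin with N1 moving onto C6, and that approach should loosen N7-C6. N7 should drive the cleavage of C2-N1 only after regaining its lone pair, so N7-C6 was expected to change earlier along the path than C2-N1. The forecaster judged that the transition state would lie midway along the path. The forecaster pictured a path in two stages through one saddle point: an addition-like stage and then an elimination-like collapse. The forecaster reasoned that the four-atom arrangement would add to the cost of the step and that concerted electron flow would offset some of that cost.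

For the path itself, energies are given in electronic energy at B3LYP-D3(BJ)/def2-SVP in the gas phase, unless something else is named, and a barrier is counted from the minimum at the reactant end of the path. By bond order is meant the Wiberg bond order in the IAO basis, by charge the IAO charge.

Where does the transition state lie? The transition state lies at 59% of the stretch of the path in which the bonds change. The blind forecast that the transition state would be central holds: judged by how far the bond changes have come, the transition state is central.

The bonds to read at the saddle point are C6-N1, N7-C6 and C2-N1. At 59% of the stretch of the path in which the bonds change the electronic energy at B3LYP-D3(BJ)/def2-SVP in the gas phase is 66.7 kcal/mol above the minimum at the reactant end of the path, with C6-N1 at 1.58 Å (bond order 0.76), N7-C6 at 1.72 Å (0.58), C2-N1 at 1.92 Å (0.48). For this step the calculation gives a 66.7 kcal/mol barrier in electronic energy above the minimum at the reactant end of the path at B3LYP-D3(BJ)/def2-SVP in the gas phase, beside a 66.8 kcal/mol barrier in electronic energy above the minimum at the reactant end of the path at ωB97M-V/def2-TZVP//B3LYP-D3(BJ)/def2-SVP in the gas phase. The blind forecast of 33.0 kcal/mol for the barrier in electronic energy above the minimum at the reactant end of the path at B3LYP-D3(BJ)/def2-SVP in the gas phase was 33.7 kcal/mol too low.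

Do the bonds change together or one after the other? C6-N1 reaches half of its change at 46% of the stretch of the path in which the bonds change; N7-C6 reaches half of its change at 58% of that stretch; C2-N1 reaches half of its change at 58% of that stretch. The blind forecast that N7-C6 would change before C2-N1 along the path stays open: the calculation does not settle it.

Now the shape of the path. The forecast that the path would run in two stages does not hold: the path has a single stage.

The same three bonds, C6-N1, N7-C6 and C2-N1, can then be read once more. At 99% of the stretch of the path in which the bonds change the electronic energy at B3LYP-D3(BJ)/def2-SVP in the gas phase is 34.7 kcal/mol above the minimum at the reactant end of the path, with C6-N1 at 1.40 Å (bond order 1.07), N7-C6 at 2.29 Å (0.06), C2-N1 at 2.49 Å (0.02). The point at 99% of that stretch is not the path's end: its energy stands 31.9 kcal/mol above the minimum at the product end of the path. The step has a reaction energy in electronic energy between the minima at the two ends of the path at B3LYP-D3(BJ)/def2-SVP in the gas phase that comes to 2.8 kcal/mol.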